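`C[C:4]#[N+:3][CH-:2]/[C:1](C1CCC1)=[N:5]/C`

A methyl group sits on C4, a cyclobutyl group on C1, a second methyl group on N5 and one hydrogen on C2 in the step as drawn, `C[C:4]#[N+:3][CH-:2]/[C:1](C1CCC1)=[N:5]/C>>C[c:4]1[n:3][cH:2][c:1](C2CCC2)[n:5]1C`. The step drawn here, read from left to right, is a ring closure of a C-imidoyl nitrile ylide to an imidazole. The reactant `C[C:4]#[N+:3][CH-:2]/[C:1](=[N:5]/C)C1CCC1` is an open chain that runs C4, N3, C2, C1, N5. C4 is triple-bonded to N3, which bears the formal positive charge, and N3 is joined by a single bond to C2, which bears the formal negative charge. C2 is joined by a single bond to C1, and C1 is double-bonded to N5. The one new bond is C4-N5, which links the two ends of this chain and closes a five-membered ring. In a Kekulé drawing of the product `C[c:4]1[n:3][cH:2][c:1](C2CCC2)[n:5]1C`, C4-N3 is a double bond, one order below its triple bond in the reactant. C2-C1 rises to a double bond, and C1-N5 drops to a single bond. Both formal charges are absent from the product. The barriers told here are electronic energies, all at B3LYP-D3(BJ)/def2-SVP; the zero of every barrier is the reactant at its lowest located minimum; every structure stays as optimised in the gas phase; a solvent model changes the energy alone. The barrier of this step is 1.2 kcal/mol in the gas phase, 2.3 kcal/mol in a conductor-like polarizable continuum model of acetonitrile, a shift of +1.1 kcal/mol with the change of medium. With 64 steps of this class counted, the shifts centre on a median of +0.9 kcal/mol, with eight of ten inside +0.4 kcal/mol to +1.3 kcal/mol; this step, itself counted, lies within that span. Should a further step of the class come up, its barrier in the gas phase plus 0.9 kcal/mol stands for the one in the conductor-like model of acetonitrile, the margin being 0.5 kcal/mol, the farthest that the span runs from its median; no error of a continuum model is in that margin, only the spread of the shift; with 0.5 kcal/mol of margin on 0.9 kcal/mol, eight cases of ten share the sign of the shift, while its size runs from +0.4 kcal/mol to +1.3 kcal/mol. Worked through for this step, 1.2 kcal/mol plus 0.9 kcal/mol equals 2.1 kcal/mol, while the conductor-like model of acetonitrile gives 2.3 kcal/mol; the two lie 0.2 kcal/mol apart, inside the margin; the barrier in the gas phase, left as it is, lies 1.1 kcal/mol from the value computed in the conductor-like model of acetonitrile.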